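`C[N+:5](=[CH2:8])[N-:2]C(=O)C(F)(F)F.FC(F)C[C:3]#[CH:1]>>C[N:5]1[CH2:8][C:3](CC(F)F)=[CH:1][N:2]1C(=O)C(F)(F)F`

`CCC(=O)[N-:2][N+:5](C)=[CH2:8].FC(F)C[C:3]#[CH:1]>>CCC(=O)[N:2]1[N:5](C)[CH2:8][C:3](CC(F)F)=[CH:1]1`

As drawn, from left to right, either reaction is a 1,3-dipolar cycloaddition of an azomethine imine to an alkyne.

What stays the same in both reactions is the alkyne and the core of the azomethine imine. The alkyne is a terminal one: C1 bears a hydrogen, and C3 bears a methylene group that leads on to a carbon with two fluorines. The azomethine imine is a chain of three atoms, C8, N5 and N2. C8 is a methylene end doubly bonded to N5, N5 carries a methyl group and the formal positive charge, and N2 carries the formal negative charge and an acyl group. Two bonds form in both reactions: C8-C3 forms and N2-C1 forms. In the same step C8-N5 drops to a single bond, and C3-C1 goes from a triple to a double bond. No pair of bonded atoms comes apart. The one group that differs stands on the carbonyl carbon of the acyl group, the carbon bonded to N2. In the trifluoromethyl member this carbon bears a trifluoromethyl group, making the acyl group a trifluoroacetyl group; in the ethyl member it bears an ethyl group, making the acyl group a propanoyl group. The varied group thus sits two bonds from N2, on an atom that keeps all its bonds. Each product is a five-membered ring of two adjacent nitrogens and three carbons. Its one ring double bond is C3-C1, and the difluoroethyl side chain stays on C3.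

Either member's barrier starts from the separated molecules; no lower barrier is named where the two lie within 1.0 kcal/mol; the geometries come from the gas phase for both media; the kind of energy and the level stay the same throughout: electronic energy, at B3LYP-D3(BJ)/def2-SVP. The barriers in the gas phase are 5.3 kcal/mol for the trifluoromethyl member and 6.9 kcal/mol for the ethyl member; the gap is 1.6 kcal/mol, and the lower barrier is the trifluoromethyl member's. In a conductor-like polarizable continuum model of acetonitrile one finds a barrier of 10.2 kcal/mol for the trifluoromethyl member and of 10.2 kcal/mol for the ethyl member: the two are the same to the tenth, too close to call. The change from the gas phase to the conductor-like model of acetonitrile moves the trifluoromethyl member's barrier by +4.9 kcal/mol and the ethyl member's by +3.3 kcal/mol; with its sign, as the ethyl member's barrier less the trifluoromethyl member's, the gap reads +1.6 kcal/mol and then 0.0 kcal/mol: a move of 1.6 kcal/mol. Over 150 counted pairs, made of 171 reactions of this class, barriers move by 3.3 kcal/mol in the median, gaps by 0.6 kcal/mol, each taken without its sign; in eight of ten pairs the gap moves by 1.2 kcal/mol at most; where the gap is called in the gas phase, in 104 pairs, the order holds in the conductor-like model of acetonitrile in 83, turns in none and is too close to call in 21; the class's count takes in this pair too. Should a further pair of this class come up, the gap in the gas phase stands for the gap in the conductor-like model of acetonitrile, give or take 1.2 kcal/mol in eight cases of ten; against a gap's 0.6 kcal/mol, a barrier's own median move is 3.3 kcal/mol: twice as much or more; these numbers are on the change of medium alone, not on how true the continuum model is. With 1.6 kcal/mol, the move of this pair's gap lies beyond the allowance of 1.2 kcal/mol; the trifluoromethyl member has the lower barrier in the gas phase; in the conductor-like model of acetonitrile the two are too close to call.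

How often such an estimate holds was counted on some computed cases of the class; for further cases it may hold less often.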